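`C[C@@H]1[C@@H]([N+](=O)[O-])[C@@H:2]2[N:9]=[N:4][C@@:1]1(C)[N:8]=[N:5]2>>C[C@@H]1[C@@H]([N+](=O)[O-])[CH:2]=[N:9][N:4]=[C:1]1C.[N:5]#[N:8]`

`C[C@@H]1[C@@H](CO)[C@@H:2]2[N:9]=[N:4][C@@:1]1(C)[N:8]=[N:5]2>>C[C@@H]1[C@@H](CO)[CH:2]=[N:9][N:4]=[C:1]1C.[N:5]#[N:8]`

The two reactions shown share their class: either one, taken from left to right as drawn, is a retro-Diels-Alder loss of dinitrogen from the bridged adduct of an azine and an alkene or allene.

One change separates the two structures: the nitro member has a nitro group where the hydroxymethyl member has a hydroxymethyl group. Both members carry the same atom labels. Left-hand side: one bicyclic molecule with bridgeheads C1 and C2. Three bridges link them: N8 and N5, joined by a double bond; N4 and N9, also joined by a double bond; and a pair of ring carbons. Right-hand side: two molecules, a monocyclic product and free dinitrogen made of N5 and N8. The ring in the monocyclic product is six-membered. Bonds gone: C1-N8 and C2-N5. C1-N4 rises to a double bond, and C2-N9 does too. N9-N4 drops to a single bond, and N8-N5 rises to a triple bond. Now the changed group. It sits on an unlabelled ring carbon, and that carbon is bonded to C2 on both sides of the arrow. The group therefore stands next to an atom whose bonds change, and not on one. On the right, its carbon is attached to C2, now doubly bonded to N9.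

Right-hand side less left-hand side, taken between the separate, relaxed molecules of the two sides: that is either member's reaction energy; structures are not part of the comparison: reactants and products are the gas-phase ones in both media; lower means further towards the negative; at 1.0 kcal/mol or less apart, two reaction energies are too close to call; the level B3LYP-D3(BJ)/def2-SVP and electronic energy are common to the four reaction energies.

The nitro member has a reaction energy of -33.9 kcal/mol in the gas phase, the hydroxymethyl member one of -30.7 kcal/mol, so that the nitro member lies 3.2 kcal/mol lower.

For the reaction energy in a conductor-like polarizable continuum model of acetonitrile the calculation returns -34.9 kcal/mol for the nitro member and -31.8 kcal/mol for the hydroxymethyl member; the two differ by 3.1 kcal/mol, with the nitro member the lower.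

Subtracting the nitro member's reaction energy from the hydroxymethyl member's gives the energy of a formal exchange: the hydroxymethyl member's reaction forwards, the nitro member's backwards.

The nitro member's reaction energy shifts by -1.0 kcal/mol between the gas phase and the conductor-like model of acetonitrile; the hydroxymethyl member's shifts by -1.1 kcal/mol; with its sign, the difference is +3.2 kcal/mol before and +3.1 kcal/mol after the change, 0.1 kcal/mol apart.

In this class, where 416 pairs of 385 reactions are counted, this change of medium shifts a reaction energy by 2.4 kcal/mol and the difference within a pair by 0.3 kcal/mol, median sizes; in eight pairs out of ten the difference changes by at most 0.7 kcal/mol; 191 pairs can be ranked in the gas phase, and in the conductor-like model of acetonitrile the ranking is unchanged in 157, reversed in none and lost, as too close, in 34; this pair was itself counted for the class.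

For one more pair from the class, carry the difference in the gas phase over unchanged; eight times out of ten the difference in the conductor-like model of acetonitrile lies within 0.7 kcal/mol of that; of the 191 ranked pairs the ranking survives in 157; single reaction energies are shifted at least twice as much, 2.4 kcal/mol against 0.3 kcal/mol in the median; the counts compare one setting with the other and give no verdict on the continuum model.

Held against that rule, this pair's difference changes by 0.1 kcal/mol, within the rule's 0.7 kcal/mol; the ranking is the same both times: the nitro member lies lower in the gas phase and in the conductor-like model of acetonitrile.

How often such an estimate holds was counted on some computed cases of the class; for further cases it may hold less often.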